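`COC(=O)[C:10]1=[C:9](C(=O)OC)[C:2](=[O:4])[C:8](=[O:3])[O:6]1`

Notes to self, the dione step. The reactant is a five-membered ring with four carbons and one oxygen. Going round it: O6 is bonded to C10 and C8; C8 carries the carbonyl oxygen O3; next to it, C2 carries the carbonyl oxygen O4; C2 is bonded to C9; and C9 and C10 share the ring double bond. Each of C9 and C10 bears a methyl ester group. The two carbonyl carbons sit side by side, and C8 is the one that also holds the ring oxygen.

The step as drawn: `COC(=O)[C:10]1=[C:9](C(=O)OC)[C:2](=[O:4])[C:8](=[O:3])[O:6]1>>COC(=O)[C:10]([C:9](C(=O)OC)=[C:2]=[O:4])=[O:6].[C-:8]#[O+:3]`. The step drawn here, read from left to right, is a loss of carbon monoxide from a furan-2,3-dione to an alpha-oxoketene.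

Reading across the arrow, two bonds break: O6-C8 and C8-C2. Both are on C8, so C8 departs with O3 alone, with C8-O3 rising to a triple bond, and the ring is open. In the ring-opened product, O6-C10 rises to a double bond, and C10 is then a carbonyl carbon holding its ester group. C9-C10 drops to a single bond. C2-C9 rises to a double bond, and C2 keeps O4, so C9, C2 and O4 form a chain with two adjacent double bonds, and the second ester group stays on C9.

Conventions for everything below. Unless something else is named, an energy here is an electronic energy at B3LYP-D3(BJ)/def2-SVP in the gas phase, and a barrier is counted from the minimum at the reactant end of the path. By bond order is meant the Wiberg bond order in the IAO basis.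

Now O6-C8 and C8-C2 in the calculation: at 25% of the stretch of the path in which the bonds change the electronic energy at B3LYP-D3(BJ)/def2-SVP in the gas phase is 17.6 kcal/mol above the minimum at the reactant end of the path, with O6-C8 at 1.84 Å (bond order 0.46), C8-C2 at 1.78 Å (0.67). Do these two bonds change together or one after the other? Along the path C8-C2 lags behind O6-C8. In terms of position on the path, O6-C8 is half changed at 24% of the stretch of the path in which the bonds change, and C8-C2 is half changed at 42% of that stretch. The path runs in one stage.

Where does the transition state lie? The transition state lies at 46% of the stretch of the path in which the bonds change. Judged by how far the bond changes have come, the transition state is late. How high is it? The computed climb is a barrier of 22.8 kcal/mol in electronic energy above the minimum at the reactant end of the path at B3LYP-D3(BJ)/def2-SVP in the gas phase, and right beside it stands a barrier of 22.7 kcal/mol in electronic energy above the minimum at the reactant end of the path at ωB97M-V/def2-TZVP//B3LYP-D3(BJ)/def2-SVP in the gas phase. Which of the two ring bonds on C8 has come further at that saddle point? O6-C8 is further along than C8-C2 at the transition state.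

Then O6-C8 and C8-C2 once more: at 98% of the stretch of the path in which the bonds change the electronic energy at B3LYP-D3(BJ)/def2-SVP in the gas phase is 17.8 kcal/mol above the minimum at the reactant end of the path, with O6-C8 at 2.49 Å (bond order 0.07), C8-C2 at 2.70 Å (0.05). The point at 98% of that stretch is not the path's end: its energy stands 5.4 kcal/mol above the minimum at the product end of the path. The calculation gives a 12.4 kcal/mol reaction energy in electronic energy between the minima at the two ends of the path at B3LYP-D3(BJ)/def2-SVP in the gas phase.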